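Which groups sit on the reacting atoms? In `Clc1ccccc1-[c:5]1[n:6][n:2][n:8](-c2ccccc2)[n:3]1>>Clc1ccccc1[C:5]#[N+:3][N-:8]c1ccccc1.[N:6]#[N:2]`, C5 carries a phenyl ring with a chlorine on the carbon next to the point of attachment, and N8 carries an unsubstituted phenyl group. N6, N2 and N3 carry no group.

The step drawn here, read from left to right, is a loss of dinitrogen from a 2-substituted tetrazole to a nitrile imine.

What does the reactant look like around these atoms? It is a five-membered ring of one carbon and four nitrogens, running C5, N6, N2, N8, N3 and back to C5. Its two substituents stand on ring atoms that are separated on one side by N3 alone and on the other by the pair N6 and N2.

Which bonds break? Two do: C5-N6 and N8-N2. The pair N2 and N6, neighbours in the ring, leaves as dinitrogen, and N2-N6 is drawn as a triple bond in that product.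

What is the other product? It is an open chain of C5, N3 and N8, with the two substituents at its ends. C5-N3 is drawn as a triple bond there. N3 bears a formal positive charge and N8 a formal negative charge, and these two cancel, as the reactant is drawn with no formal charges.

Is any atom pair newly joined? None is: C5 and N3, like N2 and N6, are neighbours in the ring already.

Barriers are told in electronic energy, at B3LYP-D3(BJ)/def2-SVP; as its zero a barrier has the reactant at its lowest located minimum; a solvent model enters by single points alone, on the geometries optimised in the gas phase.

For this step the calculation gives a barrier of 37.9 kcal/mol in a conductor-like polarizable continuum model of acetonitrile and of 38.9 kcal/mol in the SMD (solvation model based on density) continuum model of acetonitrile: a change of +1.0 kcal/mol.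

Across the 274 steps counted in this class, this change of model moves the barrier by +1.1 kcal/mol in the median; +0.7 kcal/mol to +1.3 kcal/mol covers eight of ten steps; this step, itself counted, lies within that span.

Where a further step of this class comes in, its barrier in the conductor-like model of acetonitrile plus 1.1 kcal/mol stands for the one in the SMD model of acetonitrile; the margin that goes with the estimate is 0.4 kcal/mol, the farthest that the span runs from its median; the margin tells how well the one model's barrier can stand in for the other's, nothing on either model's accuracy.

This step's barrier by the rule is 37.9 kcal/mol plus 1.1 kcal/mol, which is 39.0 kcal/mol; computed in the SMD model of acetonitrile, the barrier is 38.9 kcal/mol; the two lie 0.1 kcal/mol apart, inside the margin; had nothing been added, 1.0 kcal/mol would lie between the two.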